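What does exchanging a single group on the alkyne do to the ring-forming step with ethyl azide, and how far from that group can its effect be traced? The 3-fluorophenyl member is drawn as `CC[N:6]=[N+:9]=[N-:5].Fc1cccc([C:2]#[CH:4])c1>>CC[n:6]1[n:9][n:5][c:2](-c2cccc(F)c2)[cH:4]1`, and the oxazol-2-yl member as `CC[N:6]=[N+:9]=[N-:5].c1coc([C:2]#[CH:4])n1>>CC[n:6]1[n:9][n:5][c:2](-c2ncco2)[cH:4]1`. The azide `CCN=[N+]=[N-]` is common to both, and the alkynes are `C#Cc1cccc(F)c1` and `C#Cc1ncco1`. In the first alkyne, the substituent is a benzene ring with fluorine meta to the alkyne. In the second, it is a ring of five atoms, joined through the carbon that lies between the ring oxygen and the ring nitrogen.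

Two bonds form in each reaction. N6-C4 forms between the nitrogen bearing the ethyl group and the alkyne carbon bearing hydrogen. N5-C2 forms between the terminal azide nitrogen and the alkyne carbon bearing the varied group. The new ring has five atoms. The position that varies is therefore on C2, an atom that gains a bond, and C4 is its immediate neighbour.

Three questions are open. Does the exchange alter the barrier? Does any difference at the transition state stay at C2, or does it reach C4 as well? And where does each reaction end?

The barrier comes before the details. Here the level is ωB97M-V/def2-TZVP//B3LYP-D3(BJ)/def2-SVP in the gas phase, energies are told in electronic energy and a barrier is measured from the separated molecules, save where something else is named. For this step, from the oxazol-2-yl member to the 3-fluorophenyl member the barrier in electronic energy above the separated molecules at ωB97M-V/def2-TZVP//B3LYP-D3(BJ)/def2-SVP in the gas phase goes up by 1.6 kcal/mol, from 18.2 kcal/mol to 19.8 kcal/mol.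

Now the two transition states, side by side. Bond orders are Wiberg bond orders in the IAO basis and charges are IAO charges, at B3LYP-D3(BJ)/def2-SVP. As for the position along the path, the transition state is early in both members. Across the broad measures of the step, the two members are about the same in the mean share of their change in bond order that the two forming bonds have made, the charge on N6 and the synchronicity, all at the transition state.

The varied group stands on C2, and the bond to examine next is N5-C2. For the two new bonds of one member, N6-C4 and N5-C2 are about equally far along at the transition state of the 3-fluorophenyl member. At the carbon carrying the group, the charge on C2 at the transition state of the 3-fluorophenyl member, -0.06 e, is more positive than that at the transition state of the oxazol-2-yl member, -0.09 e. The nitrogen bonding to C2 carries a charge of -0.14 e on N5 at the transition state of the oxazol-2-yl member, beside a charge of -0.16 e on N5 at the transition state of the 3-fluorophenyl member.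

The other new bond is N6-C4, and C4 carries only a hydrogen besides its link to C2. What charge does that neighbouring carbon hold? Here, the charge on C4 at the transition state of the 3-fluorophenyl member, -0.19 e, is more negative than that at the transition state of the oxazol-2-yl member, -0.16 e.

Both paths end in a triazole ring, drawn as `CCn1cc(-c2cccc(F)c2)nn1` and `CCn1cc(-c2ncco2)nn1`. For the whole change from alkyne and azide to ring, the reaction energy in electronic energy between the separate, relaxed molecules of the two sides at ωB97M-V/def2-TZVP//B3LYP-D3(BJ)/def2-SVP in the gas phase for the 3-fluorophenyl member, -76.5 kcal/mol, is higher than that for the oxazol-2-yl member, -79.4 kcal/mol.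

For the calculation that supplied the geometries, the barrier in electronic energy above the separated molecules at B3LYP-D3(BJ)/def2-SVP in the gas phase for the oxazol-2-yl member, 13.2 kcal/mol, is lower than that for the 3-fluorophenyl member, 14.5 kcal/mol.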